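What could the forecaster see, and what was hidden from it? It saw the structures, the bonds that change, the method and the medium. It saw no energy, no length and no bond order. The starting ether is `C1CCC(/[CH:8]=[CH:9]\[O:7][CH2:2][CH:6]=[CH2:4])C1`, and what comes out is the aldehyde `C1CCC([C@H:8]([CH2:4][CH:6]=[CH2:2])[CH:9]=[O:7])C1`. Anyone can read the bookkeeping off these two drawings. C8-C4 forms and O7-C2 breaks. C9-O7 rises to a double bond, and so does C2-C6. C8-C9 drops to a single bond, and so does C6-C4. The cyclopentyl group stands on C8, and it takes no part in these changes. At the transition state the reacting atoms form a ring of six atoms, a chair.

What did the forecaster make of this? The forecaster pictured one continuous shift of electrons around the ring, with nothing ionic in it. It reasoned that the cost would lie in bringing C8 and C4 within bonding distance while O7 loosens its hold on C2. The forecaster thought the cyclopentyl group would cost something through its cis placement on the double bond, and it thought the same group would give some electron density back to the end that bonds. The forecaster judged that the new carbonyl group would supply the driving force. On balance it expected a barrier like that of an ordinary ether of this kind. For the geometry, the forecaster argued that oxygen could carry the departing density, so that the breaking would run somewhat further than the making. It expected the carbon-oxygen bond to be stretched yet unsevered, and it expected the carbon-carbon contact to be still long. The forecaster concluded that the transition state would be central.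

What has to be known before anything else? The two distances in the chair. The carbon-oxygen bond begins with an O7-C2 distance of 1.42 Å at the reactant end of the path, and the optimised saddle point has an O7-C2 distance of 1.94 Å at the transition state. On this bond, the forecast of 1.95 Å for O7-C2 came out 0.01 Å too long, which counts as a hit. The other contact is headed for a C8-C4 distance of 1.55 Å at the product end of the path; how close are the two carbon atoms in the chair? The calculation finds a C8-C4 distance of 2.41 Å at the transition state. The forecast of 2.25 Å for C8-C4 came out 0.16 Å too short.

A distance alone does not tell how much bonding is left or has come. What measure is used for that? Here the bond orders are of Wiberg's kind, in the IAO basis and the charges are IAO charges, at B3LYP-D3(BJ)/def2-SVP. By this measure the saddle point carries a bond order of 0.42 for O7-C2 at the transition state and a bond order of 0.29 for C8-C4. Put as progress, O7-C2 has made 55% of its change in bond order, while C8-C4 has made 30% of its change in bond order. What of the four bonds that only change their order? Around the rest of the ring stand a bond order of 1.39 for C9-O7, a bond order of 1.39 for C2-C6 and a bond order of 1.48 for C8-C9. The remaining one shows a bond order of 1.55 for C6-C4. Does the path pause anywhere between the two ends? In the calculation, the path has a single stage. Where along it does the saddle point lie? For the pair of bonds, the two forming and breaking bonds have made 42% of their change in bond order on average at the transition state. As to its position, the blind forecast that the transition state would be central holds: this is a central transition state.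

How high is the climb, and against what is it counted? A convention is needed: unless something else is named, an energy here is an electronic energy at ωB97M-V/def2-TZVP on geometries from B3LYP-D3(BJ)/def2-SVP in the gas phase, and a barrier is counted from the reactant at its lowest located minimum. The whole step ends with a reaction energy in electronic energy between the separate, relaxed molecules of the two sides at ωB97M-V/def2-TZVP//B3LYP-D3(BJ)/def2-SVP in the gas phase that comes to -18.7 kcal/mol. The chair itself stands for a barrier in electronic energy above the reactant at its lowest located minimum at ωB97M-V/def2-TZVP//B3LYP-D3(BJ)/def2-SVP in the gas phase that comes to 30.8 kcal/mol. For this height, the blind forecast of 29.0 kcal/mol for the barrier in electronic energy above the reactant at its lowest located minimum at ωB97M-V/def2-TZVP//B3LYP-D3(BJ)/def2-SVP in the gas phase came out 1.8 kcal/mol too low, which counts as a hit.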